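`COc1ccc(/[N:7]=[C:4](\C)[N-:9][N+:5]#[C:2]C)cc1`

Study notes, structures first. The para-methoxyphenyl group sits on N7, with the methoxy group on the ring carbon opposite N7. N7 is double-bonded to C4. C4 also carries a methyl group and is bonded to N9. N9 has the formal negative charge and is bonded to N5, which has the formal positive charge. N5 has a triple bond to C2, and C2 carries the second methyl group. So the reactant holds an open chain of five atoms, N7, C4, N9, N5, C2, with a methyl group on each of the two carbons and the aryl group on the nitrogen at one end.

Written out, the step is `COc1ccc(/[N:7]=[C:4](\C)[N-:9][N+:5]#[C:2]C)cc1>>COc1ccc(-[n:7]2[c:2](C)[n:5][n:9][c:4]2C)cc1`.

The step drawn here, read from left to right, is a ring closure of an N-imidoyl nitrile imine to a 4H-1,2,4-triazole.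

The product holds a five-membered ring with three nitrogens and two carbons. One new bond is drawn, C2-N7, and it joins the two ends of the chain. C4-N7 drops to a single bond. N9-C4 gains double-bond character. C2-N5 is triple on the left and double on the right. N7 has C4 and the aryl carbon as neighbours on the left, and C2 joins them on the right. The methyl groups stay on C2 and C4. The formal charges on N9 and N5 are gone on the right.

Conventions for the rest of these notes: the level is B3LYP-D3(BJ)/def2-SVP in the gas phase and the energies are given in electronic energy, unless something else is named; a barrier is counted from the minimum at the reactant end of the path. Also, the bond orders are of Wiberg's kind, in the IAO basis.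

Now the path, from the reactant end. Look at C2 and N7, the atoms of the new bond. At 1% of the stretch of the path in which the bonds change the electronic energy at B3LYP-D3(BJ)/def2-SVP in the gas phase is 4.6 kcal/mol above the minimum at the reactant end of the path, with C2-N7 at 2.61 Å (bond order 0.11).

Where does the transition state lie? The transition state lies at 13% of the stretch of the path in which the bonds change, and judged by how far the bond changes have come, the transition state is early.

How high does it stand? The calculation finds a barrier in electronic energy above the minimum at the reactant end of the path at B3LYP-D3(BJ)/def2-SVP in the gas phase that comes to 4.9 kcal/mol. Right beside it goes a barrier in electronic energy above the minimum at the reactant end of the path at ωB97M-V/def2-TZVP//B3LYP-D3(BJ)/def2-SVP in the gas phase that comes to 3.8 kcal/mol.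

The path has a single stage.

Where on the path is C2-N7 half changed? C2-N7 is half changed at 55% of the stretch of the path in which the bonds change.

The atoms to look at now are again C2 and N7. At 96% of the stretch of the path in which the bonds change the electronic energy at B3LYP-D3(BJ)/def2-SVP in the gas phase is 33.2 kcal/mol below the minimum at the reactant end of the path, with C2-N7 at 1.50 Å (bond order 1.09). The point at 96% of that stretch is not the path's end: its energy stands 20.4 kcal/mol above the minimum at the product end of the path. The step as drawn has a reaction energy of -53.6 kcal/mol in electronic energy between the minima at the two ends of the path at B3LYP-D3(BJ)/def2-SVP in the gas phase. With the geometries unchanged, a better level, ωB97M-V/def2-TZVP, gives this step a reaction energy of -61.0 kcal/mol.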